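`C/[CH:9]=[CH:4]/[CH2:8][CH2:3]/[CH:2]=[CH:7]/C(F)F>>C[C@@H:9]([CH:4]=[CH2:8])[C@@H:7](C(F)F)[CH:2]=[CH2:3]`

`C/[CH:9]=[CH:4]/[CH2:8][CH2:3]/[CH:2]=[CH:7]/C(N)=O>>C[C@@H:9]([CH:4]=[CH2:8])[C@@H:7](C(N)=O)[CH:2]=[CH2:3]`

Taken from left to right as drawn, the one reaction is a Cope rearrangement and so is the other.

The single change between the two structures is the group on C7: a difluoromethyl group in the difluoromethyl member, a carbamoyl group in the carbamoyl member. Atom labels run the same way in both, so one description does for the pair. On the left-hand side of each reaction stands one open-chain diene, with double bonds C9-C4 and C2-C7 and the two methylene carbons C8 and C3 linking C4 to C2. A methyl group stands on C9. On the right-hand side stands one open-chain diene again, with C9 and C7 as neighbouring stereocentres and C8 and C3 as the terminal carbons of its two vinyl groups. Note the bond changes: C9-C7 is the new bond, and C8-C3 is lost. C4-C8 rises to a double bond, as does C3-C2. C9-C4 drops to a single bond, as does C2-C7. The changed group stands directly on an atom whose bonds change. On the left-hand side, C7 is one end of the double bond C2-C7. On the right-hand side, C7 is one end of the new bond C9-C7.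

One definition serves both members: right-hand side less left-hand side, taken between the reactant and the product, each at its lowest located minimum; what is compared throughout is the electronic reaction energy at B3LYP-D3(BJ)/def2-SVP; which member has the lower, that is the more negative, reaction energy is said only for differences above 1.0 kcal/mol; reactants and products keep their gas-phase structures, and the solvent model is applied to these in a single-point calculation.

Taken in the gas phase, the reaction energy is 3.0 kcal/mol in the difluoromethyl member's case and 4.8 kcal/mol in the carbamoyl member's; the difluoromethyl member's reaction energy is the lower of the two, by 1.8 kcal/mol.

The reaction energies in a conductor-like polarizable continuum model of acetonitrile are 2.6 kcal/mol (the difluoromethyl member) and 6.6 kcal/mol (the carbamoyl member): the difluoromethyl member is lower in reaction energy by 4.0 kcal/mol.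

The difference, the carbamoyl member's reaction energy less the difluoromethyl member's, is what a formal exchange would cost or give: the carbamoyl member's reaction forwards together with the difluoromethyl member's backwards.

Between the gas phase and the conductor-like model of acetonitrile the shifts in reaction energy are -0.4 kcal/mol for the difluoromethyl member, +1.8 kcal/mol for the carbamoyl member; the difference was +1.8 kcal/mol and becomes +4.0 kcal/mol: a change of 2.2 kcal/mol.

In this class, where 218 pairs of 172 reactions are counted, by size, reaction energies shift by 0.3 kcal/mol in the median and differences change by 0.3 kcal/mol; eight in ten differences change by no more than 0.7 kcal/mol; a lower member is named in the gas phase in 157 pairs; in the conductor-like model of acetonitrile that member stays lower in 147, gives way in none, and the call is too close in 10; that count includes this pair.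

In the case of one more pair from this class, the difference in the gas phase serves as the estimate in the conductor-like model of acetonitrile, to within 0.7 kcal/mol eight times out of ten; the ranking is kept in 147 of 157 ranked pairs; here the difference is no steadier than a single reaction energy, whose median shift is 0.3 kcal/mol against 0.3 kcal/mol; the 0.7 kcal/mol reflects how the differences scatter, not how accurate the continuum model is.

For this pair the rule is off by 2.2 kcal/mol, a miss outside the 0.7 kcal/mol that covers eight pairs in ten; in the gas phase as in the conductor-like model of acetonitrile, the lower reaction energy belongs to the difluoromethyl member.

How often such an estimate holds was counted on some computed cases of the class; for further cases it may hold less often.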